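What has to happen to the bonds in `CCC[C@@H:9]([CH2:8]C)[N+:2](C)(C)[O-:6]>>CCC/[CH:9]=[CH:8]/C.C[N:2](C)[OH:6]`?

The bond H8-O6 has to form, and the bonds H8-C8 and C9-N2 have to break. As drawn, from left to right, this step is a Cope elimination. The reactant `CCC[C@@H:9]([CH2:8]C)[N+:2](C)(C)[O-:6]` is an amine oxide: N2 bears two methyl groups, O6 and C9, with a formal positive charge on N2 and a formal negative charge on O6. C9 is a stereocentre, and it carries one hydrogen, a propyl chain and C8. C8 carries a methyl group and two hydrogens, one of them H8. The hydrogen that passes is H8, from C8 to O6. The C8-C9 bond rises to a double bond. One product is the alkene `C/[CH:8]=[CH:9]/CCC`, drawn trans, with the methyl group on C8 and the propyl chain on C9. The other is the neutral hydroxylamine `C[N:2](C)[OH:6]`, in which O6 bears the former H8 and both formal charges are gone.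

Every barrier is taken from the reactant at its lowest located minimum; the geometries are those optimised in the gas phase, and a solvent model enters by single-point energies on them; one level serves throughout, B3LYP-D3(BJ)/def2-SVP, and the energies are electronic. In the gas phase this step's barrier is 16.2 kcal/mol; in a conductor-like polarizable continuum model of toluene it is 18.9 kcal/mol: the change of medium shifts the barrier by +2.7 kcal/mol. Across the 86 steps counted in this class, a median shift of +2.4 kcal/mol is found, and a span of +1.5 kcal/mol to +3.0 kcal/mol for eight of ten; this step is one of the counted; it lies within that span. As for a further step of this class, the estimate of the barrier in the conductor-like model of toluene is the value in the gas phase plus 2.4 kcal/mol, the margin being 0.9 kcal/mol, the farthest that the span runs from its median; the margin tells how well the one medium's barrier can stand in for the other's, nothing on the continuum model's accuracy. On the present step 16.2 kcal/mol plus 2.4 kcal/mol comes out at 18.6 kcal/mol, beside 18.9 kcal/mol computed in the conductor-like model of toluene, so that 0.3 kcal/mol lies between the two, inside the margin; had nothing been added, 2.7 kcal/mol would lie between the two. B3LYP-D3(BJ)/def2-SVP puts this step's gas-phase barrier too low: on the same geometries ωB97M-V/def2-TZVP gives 26.5 kcal/mol.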